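Start with the ring: in `CC(C)[C:3]([CH2:5][CH2:6][CH:8]=[CH2:1])=[CH2:9]>>CC(C)[C:3](=[CH2:5])[CH2:9][CH2:1][CH:8]=[CH2:6]` the reacting atoms at the transition state form a ring of six atoms, a boat, and every bond that changes lies in that ring.

Reading the drawing atom by atom, for later. The reactant is an open chain of six carbons, C1, C8, C6, C5, C3, C9, with a double bond at each end: C1-C8 at one end and C3-C9 at the other. C1 and C9 are methylene ends, and C8 carries one hydrogen. C5 and C6 are the two methylene carbons in the middle, joined by a single bond. C3 bears the isopropyl group, the one branch in the molecule. Neither side has a formal charge, and no atom comes or goes.

Now the product side. C1 and C9 are bonded to each other: C1-C9 is the new bond. C6 and C5 are no longer neighbours. The new chain runs C5, C3, C9, C1, C8, C6, again with a double bond at each end, this time at C5-C3 and C8-C6. One bond forms and one bond breaks, and the two double bonds shift along the chain. C3 and C8 keep the same neighbours throughout; only the partner of their double bond changes.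

Strip the labels and both sides are the same compound, `C=CCCC(=C)C(C)C`. C5 and C9 trade places, as do C6 and C1, and only the labels tell the two ends of the path apart.

Energies are electronic, at B3LYP-D3(BJ)/def2-SVP; the barrier is counted from the minimum at the reactant end of the path; each number in a solvent rests on single points at the gas-phase geometries and is set against the gas phase; 0.5 kcal/mol or less counts as about the same.

The step over the boat saddle point has a barrier of 38.9 kcal/mol in the gas phase.

The conductor-like model leaves the barrier unchanged to the tenth of a kcal/mol in acetonitrile and leaves it unchanged to the tenth of a kcal/mol in toluene: both count as about the same as in the gas phase.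

The isopropyl group stays on C3 on both sides of the arrow.

SMD leaves the barrier unchanged to the tenth of a kcal/mol in acetonitrile and leaves it unchanged to the tenth of a kcal/mol in toluene: both count as about the same as in the gas phase.

The conductor-like model and SMD lie within 0.5 kcal/mol of each other in the barrier, for each solvent.

By charge is meant the IAO charge.

The labelled atoms are the six chain carbons C1, C3, C5, C6, C8 and C9 as drawn: C1-C9 forms, C6-C5 breaks, C8-C6 and C5-C3 each rise to a double bond, and C1-C8 and C3-C9 each drop to a single bond.

Signs aside, the labelled atoms bear about as much charge at the transition state as at the reactant end of the path.

Take 100 steps computed alike whose labelled atoms bear about as much charge, signs aside, at the transition state: acetonitrile in the conductor-like model lowers the barrier in 55 of them, leaves it about the same in 33 and raises it in 12; this step is among the 33 with about the same barrier; in SMD acetonitrile leaves this step's barrier about the same.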